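Let us put the reaction on the board and take our time with it: `N#CC[N:9]=[N+:6]=[N-:2].COC(=O)OC[C:5]#[CH:7]>>COC(=O)OC[c:5]1[n:2][n:6][n:9](CC#N)[cH:7]1`. The forecaster thought of the two side groups before anything else, and it reasoned that both should stay out of conjugation with the reacting pi systems. As drawn, from left to right, this step is a 1,3-dipolar cycloaddition of an azide to an alkyne. For the names we use from here on, partner A is `N#CC[N:9]=[N+:6]=[N-:2]`, which bears N2, N6 and N9, and partner B is `[CH:7]#[C:5]COC(=O)OC`, which bears C5 and C7.

Let us read the drawing together. Partner A is a chain of three nitrogens, with the formal plus on N6 and the formal minus on N2. N9 carries the cyanomethyl group. Partner B ends in a triple bond between C5 and C7. C7 carries a hydrogen, and C5 carries the methylene that leads through an oxygen to the carbonate. Two bonds form: N9-C7 and N2-C5. The product as drawn holds a five-membered ring of three nitrogens and two carbons.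

Now we follow the forecaster toward a barrier. It expected the cyano group to lower the filled orbitals of partner A slightly. It expected the carbonate oxygen to withdraw mildly. The forecaster concluded that the orbital match between the partners should remain a poor one. The forecaster argued that joining two separate molecules should add a large entropic penalty at standard concentration, so the barrier in free energy should sit well above the electronic one.

Then the geometry, still from the structures alone. The forecaster expected both forming bonds to be long at the transition state. It reasoned that N9 should be the more nucleophilic end. It also reasoned that C7, with only a hydrogen on it, should form its bond ahead of C5. N9-C7 was thus expected to be a bit shorter than N2-C5. The forecaster judged that the transition state should be central.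

Now we go to the saddle point itself, which has a single imaginary frequency of 388i cm-1. The path runs in one stage. Taking the forming bonds one at a time, the optimised structure has N9-C7 measuring 2.19 Å at the transition state. The forecast of 2.20 Å for N9-C7 is 0.01 Å longer than the calculated value and counts as a hit. At the other end of the nitrogen chain we find N2-C5 measuring 2.20 Å. The forecast of 2.31 Å for N2-C5 is 0.11 Å longer than the calculated value and counts as a hit. For scale on the board, the finished ring has N9-C7 measuring 1.36 Å at the product end of the path and N2-C5 measuring 1.36 Å.

Lengths alone leave open how far the electrons have moved, so we need a second measure. Charges are IAO charges and bond orders are Wiberg bond orders in the IAO basis, at B3LYP-D3(BJ)/def2-SVP. The saddle point carries a bond order of 0.27 for N9-C7 at the transition state and a bond order of 0.28 for N2-C5. In the two old frameworks we read a bond order of 2.15 for N6-N2 and a bond order of 2.55 for C7-C5. Setting the forming bonds on their scale from start to finish, on average the two forming bonds stand at 21% of their change in bond order. The blind forecast that the transition state would be central does not hold: the transition state is early. Comparing the two forming bonds with each other, at the transition state, N9-C7 and N2-C5 are about equally far along.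

That leaves the energies, and we fix our convention before writing any of them down: here the level is ωB97M-V/def2-TZVP//B3LYP-D3(BJ)/def2-SVP in the gas phase, energies are told in free energy (harmonic, 1 M) and a barrier is measured from the separated molecules, save where something else is named. The cost of bending the partners into shape comes next: the 17.5 kcal/mol of electronic energy to distort partner A, the 6.7 kcal/mol of electronic energy to distort partner B and the electronic interaction energy of -12.6 kcal/mol between them add up to the barrier of 11.6 kcal/mol in electronic energy above the separated molecules at B3LYP-D3(BJ)/def2-SVP in the gas phase. Turning to the frontier orbitals, the gap from the HOMO of partner B to the LUMO of partner A at B3LYP-D3(BJ)/def2-SVP, 6.1 eV, is smaller than the gap from the HOMO of partner A to the LUMO of partner B at B3LYP-D3(BJ)/def2-SVP, 8.2 eV. Between the two sides of the drawing lies a reaction energy of -60.6 kcal/mol in free energy (harmonic, 1 M) between the separate, relaxed molecules of the two sides at ωB97M-V/def2-TZVP//B3LYP-D3(BJ)/def2-SVP in the gas phase. For the step itself, the calculation gives a barrier of 27.8 kcal/mol in free energy (harmonic, 1 M) above the separated molecules at ωB97M-V/def2-TZVP//B3LYP-D3(BJ)/def2-SVP in the gas phase. The blind forecast of 33.0 kcal/mol for the barrier in free energy (harmonic, 1 M) above the separated molecules at ωB97M-V/def2-TZVP//B3LYP-D3(BJ)/def2-SVP in the gas phase lies 5.2 kcal/mol over the calculated value.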